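Side-by-side notes, drawings at the top. The first reaction is `O[C:7](O)=[O:11].C/[CH:5]=[C:2](/C)N>>C[C@H:5]1[O:11][C:7](O)(O)[C@@:2]1(C)N`, and the second reaction is `CNC[C:4](N)=[O:6].[H][H]>>CNC[CH:4](N)[OH:6]`. Counted as free energy, does the barrier for carbonic acid adding across the double bond of the enamine stand above or below the barrier for dihydrogen adding across the carbonyl group of the amide, and how does that gap compare with the one in electronic energy?

The first reaction belongs to carbonic acid and an enamine. Start with the acid. C7 is its central carbon, joined to two hydroxyl groups and, by a double bond, to O11. The hydroxyl groups carry no labels and come through the drawing untouched. Now the enamine, a four-carbon chain with a double bond between C2 and C5. C2 holds a methyl group and an amino group, and C5 holds a methyl group and one hydrogen. The drawing fixes the geometry of that double bond.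

Reading across the arrow, C2-C7 forms and C5-O11 forms. C2-C5 drops to a single bond, and C7-O11 drops to a single bond. Walk around the product: C2 to C5, C5 to O11, O11 to C7, C7 back to C2. That is a four-membered ring with one oxygen in it, an oxetane. C7 now carries three oxygen atoms and C2. C2 has four neighbours, the methyl carbon, the amino nitrogen, C5 and C7, and no hydrogen. C5 keeps its hydrogen and its methyl group and has gained O11 as a neighbour. The product drawing marks the stereochemistry at C2 and at C5. Worth noting for later: every atom here keeps all the neighbours it started with. What is gone is the pair of double bonds; what is new is the ring.

The second reaction belongs to dihydrogen and an amide. The amide is a short chain. A methyl group sits on a secondary amine nitrogen, next comes a methylene carbon, and then the carbonyl carbon C4. C4 bears an amino group and, by a double bond, O6. Dihydrogen is Ha and Hb joined by a single bond.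

Across the arrow, Ha-Hb breaks. C4-Hb forms and O6-Ha forms. C4-O6 drops to a single bond. C4 ends up holding the methylene carbon, the amino group, Hb and O6, and O6 is now a hydroxyl oxygen carrying Ha. The secondary amine at the other end of the chain is untouched. The product is an open chain with an amino group and a hydroxyl group on one carbon, and the drawing puts no stereo mark on C4. What is new here is that hydroxyl group and a carbon that carries a hydrogen it lacked at the start.

Now the two next to each other. In each reaction a double bond between carbon and oxygen ends as a single bond, two new bonds appear, and the product has an amino group on a carbon that took part in the change. In each, the reacting atoms form a ring of four atoms at the transition state. The differences are plain in the drawings too. The first reaction also turns a carbon-carbon double bond into a single bond and ends in a ring. The second reaction pulls a single bond apart and ends in a chain. The new bonds of the first reaction join carbon to carbon and carbon to oxygen; those of the second join carbon to hydrogen and oxygen to hydrogen.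

Read side by side, one or more of the bonds that form or break in the second reaction end at a hydrogen atom, in the first reaction none does; both start from two molecules and end as one; the two are paired because their electronic barriers lie within 5.0 kcal/mol, their heavy atoms within three, they share no molecule and are not of one class.

All barriers here stand at ωB97M-V/def2-TZVP on geometries from B3LYP-D3(BJ)/def2-SVP in the gas phase; each barrier is counted from the separated molecules. Temperature 298.15 K; zero-point and thermal terms from a frequency calculation at B3LYP-D3(BJ)/def2-SVP.

For the first reaction, in kcal/mol: 62.8 in electronic energy, 62.3 with zero-point energy, 61.9 as an enthalpy, 75.0 as a free energy (harmonic, 1 atm), 73.2 as a free energy (low modes after Grimme, 1 M).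

From electronic energy to free energy, the second reaction's barrier in kcal/mol reads 63.6 (electronic energy), 65.5 (zero-point energy added), 63.6 (enthalpy), 72.8 (free energy, harmonic, 1 atm), 70.8 (free energy, low modes after Grimme, 1 M).

At 298.15 K a move of the standard state from 1 atm to 1 M takes 1.9 kcal/mol (RT ln 24.46) off both free-energy barriers: two molecules become one saddle point in each reaction. Apart from the standard state, the last step moves the first reaction's barrier by +0.1 and the second's by -0.1 kcal/mol: the low modes' treatment after Grimme.

The two barriers, within 1.0 kcal/mol of each other in electronic energy, lie 2.4 kcal/mol apart in free energy (low modes after Grimme, 1 M), the first reaction's the higher. Step by step, the first reaction's barrier less the second's changes by -2.4 with zero-point energy, by +1.5 on the way to enthalpy, by +3.9 on the way to free energy and by +0.2 kcal/mol in the last step: together +3.2 kcal/mol, from -0.8 kcal/mol in electronic energy to +2.4 kcal/mol in free energy (low modes after Grimme, 1 M); a plus raises the first reaction's barrier against the second's. No other step moves the gap as far as the step to free energy does; that step leads in 42 of every 100 pairs of this kind (a hydrogen at the changing bonds in one reaction alone; both from two molecules to one) chosen as this one is, computed alike, in which one step leads at all; the parts of the step to free energy and of zero-point energy have opposite signs. From enthalpy to free energy (harmonic, 1 atm) the first reaction's barrier shifts by +13.1 and the second reaction's by +9.2 kcal/mol; 3.9 kcal/mol lies between the two steps, and the higher one is the first reaction's. Of the first reaction's step of +13.1 kcal/mol from enthalpy to free energy (harmonic, 1 atm), translation gives +10.9, rotation +5.7, the vibrations -3.5 kcal/mol. The second reaction's step from enthalpy to free energy (harmonic, 1 atm), +9.2 kcal/mol, by its parts: +8.3 from translation, +0.9 from rotation, 0.0 kcal/mol from vibrations. The gap between the two steps comes from the motion of whole molecules (translation and rotation), 7.4 kcal/mol; 3.5 kcal/mol of it is taken back by the vibrations; the larger of the two differences comes from the motion of whole molecules in 82 of 100 pairs of this kind in which this step leads. In 67 of 100 pairs of this kind the zero-point step is the lower where a hydrogen is among the atoms whose bonds form or break; in this pair it is the other way round; here every pair of the kind is counted, whichever step leads, and only the two zero-point steps are compared.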